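`C[C:9]([CH:5]=[CH2:3])=[CH2:2].COC(=O)[CH:1]=[CH2:7]>>COC(=O)[C@H:1]1[CH2:2][C:9](C)=[CH:5][CH2:3][CH2:7]1`

`CC[C:9]([CH:5]=[CH2:3])=[CH2:2].COC(=O)[CH:1]=[CH2:7]>>CC[C:9]1=[CH:5][CH2:3][CH2:7][C@H:1](C(=O)OC)[CH2:2]1`

The two reactions drawn here belong to one class: read from left to right, each is a Diels-Alder reaction.

Common to the methyl member and the ethyl member are the dienophile, an acrylate ester with the double bond C7-C1 and a methoxycarbonyl group on C1, and the carbon skeleton of the diene, the chain C2, C9, C5, C3 with its double bonds C9-C2 and C3-C5. In each reaction two bonds form, C3-C7 and C2-C1, and none breaks. C5-C9 rises to a double bond, while C3-C5, C9-C2 and C7-C1 each drop to a single bond. The one group that differs stands on C9, an inner carbon of the diene: the methyl member, whose diene is isoprene, carries a methyl group there, and the ethyl member carries an ethyl group. C9 forms no new bond and loses none, but it is bonded to C2, which forms one of the new bonds. Each product is a cyclohexene carrying the ester group, its six-membered ring running C1, C2, C9, C5, C3, C7, with the methyl or ethyl group still on C9 and C1 drawn as a stereocentre.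

The two barriers have one kind of zero: the separated molecules; gaps of 1.0 kcal/mol or less are left uncalled; the numbers compared are electronic energies at B3LYP-D3(BJ)/def2-SVP; one set of geometries, from the gas phase, serves both media.

In the gas phase one finds a barrier of 11.6 kcal/mol for the methyl member and of 10.4 kcal/mol for the ethyl member; the gap is 1.2 kcal/mol, and the lower barrier is the ethyl member's.

The methyl member comes to a barrier of 12.3 kcal/mol in a conductor-like polarizable continuum model of acetonitrile, the ethyl member to one of 11.1 kcal/mol; the ethyl member's is the lower by 1.2 kcal/mol.

The change from the gas phase to the conductor-like model of acetonitrile moves the methyl member's barrier by +0.7 kcal/mol and the ethyl member's by +0.7 kcal/mol: taken as the ethyl member's barrier less the methyl member's, the gap is -1.2 kcal/mol before the change and after, no move to the tenth.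

Among 3,459 counted pairs that 3,704 reactions of the class form, a single barrier moves by a median of 0.8 kcal/mol, the gap of a pair by a median of 0.4 kcal/mol, signs left aside; eight of ten gaps keep within 1.0 kcal/mol; among the 2,014 pairs with a called gap in the gas phase the order is the same in the conductor-like model of acetonitrile for 1,714, the other way round for 3 and too close to call for 297; this pair is one of those counted.

Turning to a further pair of the class, the gap in the conductor-like model of acetonitrile is usually found within 1.0 kcal/mol of the gap in the gas phase; the barriers themselves move at least twice as far: 0.8 kcal/mol in the median against 0.4 kcal/mol; how true the continuum model is lies outside these numbers.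

For this pair the gap's move is 0.0 kcal/mol: within the 1.0 kcal/mol of eight in ten; the order of the two holds, with the ethyl member the lower in the gas phase as in the conductor-like model of acetonitrile.

How often such an estimate holds was counted on some computed cases of the class; for further cases it may hold less often.

Each member's transition state is the exo one; the endo paths are not compared here. With the geometries unchanged, a better level, ωB97M-V/def2-TZVP, gives gas-phase barriers of 18.4 kcal/mol for the methyl member and 17.5 kcal/mol for the ethyl member.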